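In the reactant `CS[C:9]([O:7][CH2:6][CH:1]=[C:2](C)C)=[S:3]`, two methyl groups sit on C2, the alkene carbon remote from the oxygen, while C6 at the other end of the allyl unit is a methylene group joined to O7. The central carbon C9 holds O7, the doubly bound S3 and a methylthio group. The product is drawn as `CS[C:9](=[O:7])[S:3][C:2](C)(C)[CH:1]=[CH2:6]`: C2 now carries S3 and both methyl groups, C6 is a terminal methylene group doubly bound to C1, and C9 is doubly bound to O7. S3-C2 forms and O7-C6 breaks. C1-C2 drops to a single bond and C6-C1 rises to a double bond. S3-C9 drops to a single bond and C9-O7 rises to a double bond. As drawn, from left to right, this step is a concerted [3,3] rearrangement of an O-allylic thiono compound to the S-allylic thiolo compound. At the transition state the reacting atoms form a ring of six atoms, arranged as a boat.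

From the structures one would expect a cyclic shift that passes through a single transition state in one stage. The forecaster reasoned that the two methyl groups on C2 would impede the new sulfur-carbon bond and favour positive character at C2. It expected O7-C6 to change before S3-C2, with S3-C2 still long at the transition state. The forecaster reasoned that exchanging a thiocarbonyl for a stronger carbonyl should place the product well below the reactant. It expected an early transition state for that reason, nearer the reactant than the product. The forecaster also thought that the boat form and the methyl groups on C2 would each add to the barrier.

For the calculation, energies are given in electronic energy at B3LYP-D3(BJ)/def2-SVP in the gas phase, unless something else is named, and a barrier is counted from the minimum at the reactant end of the path. Throughout, bond orders are Wiberg bond orders in the IAO basis.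

How high is the climb? It comes out as a barrier in electronic energy above the minimum at the reactant end of the path at ωB97M-V/def2-TZVP//B3LYP-D3(BJ)/def2-SVP in the gas phase that comes to 29.7 kcal/mol. Beside it stands a barrier in electronic energy above the minimum at the reactant end of the path at B3LYP-D3(BJ)/def2-SVP in the gas phase that comes to 24.4 kcal/mol. The blind forecast of 28.0 kcal/mol for the barrier in electronic energy above the minimum at the reactant end of the path at B3LYP-D3(BJ)/def2-SVP in the gas phase was 3.6 kcal/mol too high.

Where does the transition state lie? The transition state comes at 32% of the stretch of the path in which the bonds change. On the position of the saddle point, the blind forecast that the transition state would be early does not hold: judged by how far the bond changes have come at the transition state, 41% on average (under 40% early, over 60% late), the transition state is central; the per cent of the stretch says where it lies on the way, which is another measure.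

Do O7-C6 and S3-C2 change together or one after the other? The blind forecast that O7-C6 would change before S3-C2 along the path holds: along the path O7-C6 changes before S3-C2. O7-C6 reaches half of its change at 27% of the stretch of the path in which the bonds change, and S3-C2 reaches half of its change at 53% of that stretch. As for the course of the path as a whole, the blind forecast that the path would run in one stage holds: the path runs in one stage.

The bonds to look at along the path are S3-C2 and O7-C6: at 49% of the stretch of the path in which the bonds change the electronic energy at B3LYP-D3(BJ)/def2-SVP in the gas phase is 22.1 kcal/mol above the minimum at the reactant end of the path, with S3-C2 at 2.56 Å (bond order 0.41), O7-C6 at 2.19 Å (0.16). For S3-C2 and O7-C6 again, at 96% of that stretch the energy is 7.4 kcal/mol, with S3-C2 at 2.06 Å (bond order 0.82), O7-C6 at 2.58 Å (0.02). At 96% of that stretch the path is not yet at its end: the energy there lies 12.9 kcal/mol above the minimum at the product end of the path. The step comes with a -5.5 kcal/mol reaction energy in electronic energy between the minima at the two ends of the path at B3LYP-D3(BJ)/def2-SVP in the gas phase.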